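A: The forecaster could see the structures and the bonds that change, and it saw no number of the calculation. The step as drawn is `C1[C@H]([N:6](Cc2ccc3c(n2)NC(CO3)=O)CCC[CH2:4][Br:5])[C@H]2OC[C@@](O)([C@H]2O1)CCc1c2nc(ccc2ncc1F)OC>>C1(Nc2nc(ccc2OC1)C[N+:6]1(CCC[CH2:4]1)[C@H]1CO[C@@H]2[C@](CCc3c4c(ccc(n4)OC)ncc3F)(O)CO[C@@H]21)=O.[Br-:5]`.

B: What can anyone read off that drawing?

A: In the reactant, N6 has three carbon neighbours: a ring carbon of the fused bicyclic ether, a methylene on a pyridine ring, and the chain that carries Br5 on its terminal carbon C4. N6-C4 forms and C4-Br5 breaks. The product has a new five-membered ring and a formal positive charge, beside a bromide anion. The step is a ring closure in which an amine expels bromide from its own chain.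

B: What did the forecaster make of the barrier?

A: The forecaster reasoned that a neutral molecule gives a separated cation and anion here. It expected the new charge to push the barrier up.

B: Anything working the other way?

A: It reasoned that a primary, unbranched carbon should allow easy backside approach. The forecaster thought bromide should leave well and the five-membered closure should help. It guessed that the large polarizable molecule could stabilise the transition state. The forecaster concluded that these factors should pull the barrier down again.

B: And the look of the transition state?

A: The forecaster pictured a late product-like transition state. It reasoned that charge separation should require this. It expected C4-Br5 to be stretched beyond its normal length and N6-C4 to be short for a forming bond.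

B: What stands behind the calculated values?

A: The coordinates and energies were produced by OrbMol v2, which is a neural network potential. Barriers start from the minimum at the start of the path, as gas-phase electronic energy, where nothing else is named.

B: How high is the barrier, then?

A: The calculation yields a barrier that comes to 29.8 kcal/mol. The blind forecast of 23.0 kcal/mol for the barrier lies 6.8 kcal/mol under the calculated value. The path started from one starting conformer.

B: And the step as a whole?

A: Ring closure comes with a reaction energy that comes to 13.6 kcal/mol between the minima at either end, with the products still together as an ion pair.

B: How far have the two bonds changed at the transition state?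

A: GFN2-xTB provided the Wiberg bond orders. The transition state has an N6-C4 bond order of 0.35 at the transition state and a C4-Br5 bond order of 0.51.

B: What about the lengths in the two outer structures?

A: The reactant has a C4-Br5 length of 1.95 Å in the path's first minimum, and the product has N6-C4 of length 1.54 Å at the path's product end.

B: Now the transition state.

A: The forming bond sits at an N6-C4 distance of 2.02 Å at the saddle. The forecast of 2.05 Å for N6-C4 is 0.03 Å longer than the calculated value. On the leaving side stands a C4-Br5 distance of 2.57 Å at the saddle point. The forecast of 2.55 Å for C4-Br5 is 0.02 Å shorter than the calculated value. The potential was fitted to ωB97M-V/def2-TZVPD. The reaction energy is uphill only because nothing solvates the ions in the gas phase: in a polar solvent such a ring closure runs downhill, to the ammonium salt.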